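What does this step build from its two molecules, and what reaction energy comes with it?

Let us start with the groups at the reacting atoms, which can be read straight off the drawing: `[CH2:1]=[O+:4][O-:3].COc1cccc([CH:9]=[CH2:2])c1>>COc1cccc([C@@H:9]2[CH2:1][O:4][O:3][CH2:2]2)c1`. The step drawn here, read from left to right, is a 1,3-dipolar cycloaddition of a carbonyl oxide to an alkene. The carbonyl oxide `[CH2:1]=[O+:4][O-:3]` has two hydrogens on its carbon, C1, and that carbon is doubly bonded to O4. O4 bears the formal positive charge, and the terminal oxygen, O3, bears the formal negative charge. The alkene `[CH2:2]=[CH:9]c1cccc(OC)c1` has two different ends. C9 bears one hydrogen and a benzene ring, and that ring holds a methoxy group meta to C9. C2 is a methylene end with two hydrogens.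

Now look at the right-hand side, where one molecule stands: `COc1cccc([CH:9]2[CH2:1][O:4][O:3][CH2:2]2)c1`. It contains a five-membered ring made of three carbons and two adjacent oxygens. Follow the labels to find the new connections. C1-C9 forms, joining the carbon of the carbonyl oxide to the substituted alkene carbon. O3-C2 forms, joining the terminal oxygen to the methylene end. C1-O4 drops to a single bond, and C9-C2 drops to a single bond. No drawn connection between atoms is gone altogether. The formal charges on O4 and O3 have vanished, and both oxygens are neutral in the product. C9 carries a stereo mark in the first drawing, but it is not a stereocentre, as only the labels tell its branches through C1 and C2 apart.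

Throughout this class two molecules become one; the geometries, the harmonic frequencies and the energies all come from one level, B3LYP-D3(BJ)/def2-SVP in the gas phase; each reaction energy is the difference between the separate, relaxed molecules of the two sides: what the product side has, less what the reactant side has; each species counts as an ideal gas at 1 atm, 298.15 K. This step's reaction energy is -65.4 kcal/mol in electronic energy and -47.1 kcal/mol in free energy: a correction of +18.3 kcal/mol. +14.2 kcal/mol is the entropy term by itself: two freely moving molecules have become one, which trades translation and rotation for vibration; beside the entropy term stands +4.1 kcal/mol of zero-point energy and thermal enthalpy. Whatever the class, over 22,021 computed steps in which two molecules become one, the largest with 28 non-hydrogen atoms, the median correction is +18.1 kcal/mol, four in five from +16.1 kcal/mol to +19.7 kcal/mol; so a step of no known class is estimated by its electronic reaction energy plus 18.1 kcal/mol, with 2.0 kcal/mol as the margin. The margin is too narrow for some kinds of joining, though, whose correction is only about 15 kcal/mol. In this one class 241 steps are counted: median correction +17.9 kcal/mol, four fifths of them between +17.2 kcal/mol and +18.6 kcal/mol; the step told here stands inside that range. On a further step of the class the estimate of the reaction energy in free energy is its electronic reaction energy plus 17.9 kcal/mol, give or take 0.7 kcal/mol, that range's farthest reach from its median; what the margin covers is the correction's spread, not the error of a reaction energy. Worked on this step, the rule by the count of molecules gives -47.3 kcal/mol; computed: -47.1 kcal/mol; 0.2 kcal/mol apart, inside the count's margin of 2.0 kcal/mol. The class's rule yields -65.4 kcal/mol plus 17.9 kcal/mol, that is -47.5 kcal/mol, and leaves 0.4 kcal/mol to the computed -47.1 kcal/mol: inside the class's margin of 0.7 kcal/mol; here the coarser rule comes nearer.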